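Which bonds have to be made and broken in `COC(=O)[c:5]1c(=O)o[cH:2][cH:8][cH:6]1.C/[CH:1]=[CH:4]/Cl>>COC(=O)[C@:5]12C(=O)O[C@H:2]([CH:8]=[CH:6]1)[C@@H:1](C)[C@@H:4]2Cl`? As drawn, from left to right, this step is a Diels-Alder reaction of a 2-pyrone with an alkene. Two bonds form, C5-C4 and C2-C1, and you will look in vain for a link between two atoms that disappears: what goes is double bonds. Look at the left side. The pyrone is a six-membered ring holding one ring oxygen and a ring carbonyl, and C5 and C2 are its reacting carbons. What sits on them? C5 carries a methyl ester and stands next to the ring carbonyl carbon; C2 carries the ring oxygen and a hydrogen. The partner is an alkene: C1 carries a methyl group, C4 a chlorine, and these two substituents are trans across the double bond as drawn. Now the right side, a single molecule. The bond C5-C4 joins the ester-bearing carbon to the chlorine-bearing carbon, and C2-C1 joins the oxygen-bearing carbon to the methyl-bearing carbon. What happens to the double bonds? C4-C1 drops to a single bond, C5-C6 and C8-C2 each drop to a single bond, and C6-C8 rises to a double bond. What have you got on paper now? A bicyclic lactone with C5 and C2 as bridgeheads, linked by three two-atom bridges. C5, C2, C1 and C4 are stereocentres, each with its configuration drawn. A reaction energy here is the product side's energy less the reactant side's, taken between the separate, relaxed molecules of the two sides; throughout this class two molecules become one; the level is B3LYP-D3(BJ)/def2-SVP in the gas phase, for geometries and harmonic frequencies too; each species counts as an ideal gas at 1 atm, 298.15 K. A correction of +19.1 kcal/mol leads from this step's reaction energy of -26.5 kcal/mol in electronic energy to -7.4 kcal/mol in free energy. The entropy term alone comes to +15.9 kcal/mol: the product is one molecule where two moved and turned freely, and that motion is now vibration; the remaining +3.2 kcal/mol of the correction comes from zero-point energy and thermal enthalpy. Whatever the class, over 22,021 computed steps in which two molecules become one, the largest with 28 non-hydrogen atoms, the correction has a median of +18.1 kcal/mol, and four in five lie between +16.1 kcal/mol and +19.7 kcal/mol; a step of an unknown class can go by this: add 18.1 kcal/mol to its electronic reaction energy, give or take 2.0 kcal/mol. That count is mostly of cycloadditions, though, and a whole class of any kind can lie outside its margin, often at about 15 kcal/mol. Counting this class alone, 317 steps give a median correction of +18.8 kcal/mol, four in five between +18.1 kcal/mol and +19.5 kcal/mol; this step lies inside that range. On a further step of the class the estimate of the reaction energy in free energy is its electronic reaction energy plus 18.8 kcal/mol, give or take 0.7 kcal/mol, as far as that range reaches from the median; the two margins come from how far the corrections scatter; the error of the level itself is in neither. On this step, by the count of molecules alone, -26.5 kcal/mol plus 18.1 kcal/mol gives -8.4 kcal/mol, 1.0 kcal/mol from the computed -7.4 kcal/mol: inside the count's margin of 2.0 kcal/mol. Worked with the class's median, -26.5 kcal/mol plus 18.8 kcal/mol comes to -7.7 kcal/mol, 0.3 kcal/mol from the computed -7.4 kcal/mol, inside the class's margin of 0.7 kcal/mol; here the class's rule comes nearer.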